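The groups on the reacting atoms can be read from the structures as drawn: `CC(=O)c1ccc(/[CH:2]=[CH:6]/[CH2:8][SiH2:3]C)cc1>>CC(=O)c1ccc([C@H:2]([SiH2:3]C)[CH:6]=[CH2:8])cc1`.

The step drawn here, read from left to right, is a 1,3-silyl shift of an allylsilane.

Which atoms react, and what do they bear in the reactant? The reacting atoms of `C[SiH2:3][CH2:8]/[CH:6]=[CH:2]/c1ccc(C(C)=O)cc1` are Si3, C8, C6 and C2, linked in that sequence as a chain. Si3 bears a methyl group and two hydrogens, and its fourth bond goes to C8. C8 is a methylene carbon, bonded to Si3 and to C6. C6 bears one hydrogen and is joined to C2 by a double bond, drawn trans. C2 bears one hydrogen and a benzene ring.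

What else does the molecule hold? The benzene ring has an acetyl group para to the ring carbon joined to C2. The bonds of that ring and of the acetyl group are the same on both sides of the arrow, and silicon keeps its methyl group and its two hydrogens.

Which bonds change? There is one molecule on each side, and the two are isomers. Si3 and C2 are three bonds apart in the reactant. Si3-C8 breaks, and Si3-C2 forms as a new bond. C6-C2 drops to a single bond, and C8-C6 rises to a double bond.

Which carbon holds silicon in the product? In `[CH2:8]=[CH:6][C@@H:2]([SiH2:3]C)c1ccc(C(C)=O)cc1` it is C2, which now bears silicon, one hydrogen, the benzene ring and a vinyl group, with C8 as the methylene end of that vinyl group. C2 is a stereocentre, drawn with one configuration.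

Counted from the reactant at its lowest located minimum; in this class one molecule passes through the saddle point; all at B3LYP-D3(BJ)/def2-SVP in the gas phase, the geometries and harmonic frequencies too. Zero-point energy is what a molecule's vibrations keep at absolute zero; a barrier takes in its change from starting point to saddle point. A correction of -1.1 kcal/mol leads from 46.4 kcal/mol in electronic energy to 45.3 kcal/mol with zero-point energy. Four in five of 145 counted reactions of the class show a correction from -1.3 kcal/mol to -0.9 kcal/mol, median -1.1 kcal/mol. For a further reaction of the class: its electronic barrier less 1.1 kcal/mol, margin 0.2 kcal/mol: enough in at least four of five counted reactions. 46.4 kcal/mol less 1.1 kcal/mol leaves 45.3 kcal/mol; computed: 45.3 kcal/mol; the gap, 0.0 kcal/mol, lies inside the margin.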